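`CC/[CH:2]=[CH:1]/[C+](C(C)(C)C)[CH:6]=[CH2:4]`

Start with the substituents: an ethyl group sits on C2, and a tert-butyl group sits on the carbon that carries the formal positive charge, in `CC/[CH:2]=[CH:1]/[C+](C(C)(C)C)[CH:6]=[CH2:4]>>CC[C@H:2]1[CH2:4][CH+:6]C(C(C)(C)C)=[CH:1]1`.

As drawn, from left to right, this step is a 4 pi electrocyclic ring closure of a pentadienyl cation.

The reactant `[CH2:4]=[CH:6][C+](/[CH:1]=[CH:2]/CC)C(C)(C)C` is an open cation with a backbone of five carbons, which runs C4, C6, the charged carbon, C1, C2. C4 is a plain methylene end with two hydrogens. C6 carries one hydrogen and is joined to the charged carbon. On the other side, C1 carries one hydrogen, and C2 carries one hydrogen and the ethyl group. The C1-C2 double bond is drawn trans. The tert-butyl group stands on the middle carbon of the backbone, and that carbon is two bonds from C2 and two bonds from C4. The two ends that meet are therefore different: C4 has only hydrogens on it, while C2 has the ethyl group.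

One new bond forms, C4-C2, and it closes the backbone on itself. C4-C6 drops to a single bond. C1-C2 drops to a single bond. The step breaks no bond outright.

The product `CC[C@@H:2]1[CH:1]=C(C(C)(C)C)[CH+:6][CH2:4]1` holds a new five-membered ring of carbons, with the ethyl and tert-butyl groups outside it as substituents. C2 now bears the ethyl group, one hydrogen and the new bond to C4, and it is a stereocentre as drawn. C4 is now a ring methylene. C6 bears the formal positive charge, and the drawn double bond lies between C1 and the carbon with the tert-butyl group.

Barriers from the reactant at its lowest located minimum, in electronic energy, in the gas phase, on geometries optimised at B3LYP-D3(BJ)/def2-SVP.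

+0.2 kcal/mol: by so much this step's barrier moves from B3LYP-D3(BJ)/def2-SVP, 9.6 kcal/mol, to B3LYP-D3(BJ)/def2-TZVP, 9.8 kcal/mol.

Its class, 87 steps computed alike, has a median of +0.1 kcal/mol for that change, with eight of ten from -0.8 kcal/mol to +0.4 kcal/mol: this step lies inside that span.

Between B3LYP-D3(BJ)/def2-SVP and B3LYP-D3(BJ)/def2-TZVP the class's median move is small, +0.1 kcal/mol: on a next step of this class computed alike it is the allowance that counts: 0.9 kcal/mol around the barrier at B3LYP-D3(BJ)/def2-SVP with the median added, as in eight of ten or more of these steps.

For this step the sum is 9.7 kcal/mol and the barrier at B3LYP-D3(BJ)/def2-TZVP 9.8 kcal/mol: 0.1 kcal/mol apart, within the allowance; taken as it is, the barrier at B3LYP-D3(BJ)/def2-SVP misses that at B3LYP-D3(BJ)/def2-TZVP by 0.2 kcal/mol; this step is one of the 87 steps counted.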